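`C[C@H:4]1[CH:2]=[C:5](C=O)[CH2:8][C:7]1=[O:3]>>C/[CH:4]=[CH:2]/[C:5](C=O)=[CH2:8].[C-:7]#[O+:3]`

`COC(=O)C[C:5]1=[CH:2][C@@H:4](C)[C:7](=[O:3])[CH2:8]1>>COC(=O)C[C:5](/[CH:2]=[CH:4]/C)=[CH2:8].[C-:7]#[O+:3]`

Taken from left to right as drawn, each of the two reactions is a cheletropic loss of carbon monoxide from a cyclic ketone to a diene.

The ring is the same in the formyl member and the (methoxycarbonyl)methyl member: a five-membered cyclic ketone made of C4, C2, C5, C8 and C7, with O3 on C7 and a methyl group on C4. The left-hand side of each reaction holds this one molecule, with its ring double bond between C2 and C5. The right-hand side holds two molecules: an open-chain diene and carbon monoxide. Two bonds are gone on the right, C4-C7 and C8-C7, so the ring is open. C7 and O3 make up the carbon monoxide, drawn with a triple bond. The diene's chain runs from C4 through C2 and C5 to C8. In it, C4-C2 rises to a double bond, C5-C8 rises to a double bond, and C2-C5 drops to a single bond. The one group that is changed stands on C5: a formyl group in the formyl member, a (methoxycarbonyl)methyl group in the (methoxycarbonyl)methyl member. It stands on C5 on both sides of each reaction. C5 is itself an atom whose bonds change, and it is next to C8, one end of a broken bond.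

The structures of reactants and products were optimised once, at B3LYP-D3(BJ)/def2-SVP, and both levels use them; reaction energies are ranked with their signs, the more negative being the lower, and not ranked at 1.0 kcal/mol or less apart; the four reaction energies are electronic energies, computed for the gas phase; both reaction energies are defined alike: the difference between the separate, relaxed molecules of the two sides, with the left-hand side subtracted.

The formyl member has a reaction energy of 28.5 kcal/mol at B3LYP-D3(BJ)/def2-SVP, the (methoxycarbonyl)methyl member one of 28.1 kcal/mol; with a difference of 0.4 kcal/mol no lower member is named.

The formyl member's reaction energy at B3LYP-D3(BJ)/def2-TZVP amounts to 22.8 kcal/mol, the (methoxycarbonyl)methyl member's to 21.7 kcal/mol: a difference of 1.1 kcal/mol, and the (methoxycarbonyl)methyl member lies lower.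

On paper, the (methoxycarbonyl)methyl member's reaction forwards and the formyl member's backwards add up to an exchange, whose energy is the (methoxycarbonyl)methyl member's reaction energy less the formyl member's.

As the level changes, the formyl member's reaction energy shifts by -5.7 kcal/mol, the (methoxycarbonyl)methyl member's by -6.4 kcal/mol; the difference between the two changes by 0.7 kcal/mol, from -0.4 kcal/mol to -1.1 kcal/mol.

From 264 reactions of this class 320 pairs were formed and counted: one reaction energy shifts by 6.2 kcal/mol and a pair's difference by 0.3 kcal/mol (median sizes); in eight pairs out of ten the difference changes by 0.7 kcal/mol at most; a lower member is named at B3LYP-D3(BJ)/def2-SVP in 192 pairs; at B3LYP-D3(BJ)/def2-TZVP that member stays lower in 162, gives way in 1, and the call is too close in 29; the pairs counted for the class include this pair.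

If a further pair from the class is to be judged, estimate the difference at B3LYP-D3(BJ)/def2-TZVP by the one at B3LYP-D3(BJ)/def2-SVP; eight times out of ten the two lie within 0.7 kcal/mol; in 162 of the 192 ranked pairs the lower member stays the same; one reaction energy alone shifts by 6.2 kcal/mol in the median, at least double the 0.3 kcal/mol of a difference; the accuracy of either level is not what these counts test.

In this pair the difference changes by 0.7 kcal/mol, within the rule's 0.7 kcal/mol; at B3LYP-D3(BJ)/def2-SVP no lower member can be named, while at B3LYP-D3(BJ)/def2-TZVP the (methoxycarbonyl)methyl member lies lower.

How often such an estimate holds was counted on some computed cases of the class; for further cases it may hold less often.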